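At the reactant end of the path, before any bond has started to change, the whole step stands in its drawing: `CC(C)C[C@@H]1C[C@H:3]2[CH:7]=[N:4][C@:1]1(C)[N:2]=[N:8]2>>CC(C)C[C@@H]1C[CH:3]=[CH:7][N:4]=[C:1]1C.[N:8]#[N:2]`. As drawn, from left to right, this step is a retro-Diels-Alder loss of dinitrogen from the bicyclic adduct of an azine and an alkene.

What is the reactant? It is one bicyclic molecule, `CC(C)C[C@@H]1C[C@H:3]2[CH:7]=[N:4][C@:1]1(C)[N:2]=[N:8]2`, with two bridgehead carbons, C1 and C3. Three bridges of two atoms each run between them. One bridge is N2 and N8, joined by a double bond. The second is N4 and C7, also joined by a double bond, with N4 on C1 and C7 on C3. The third is a pair of saturated carbons that carry no label: a methine bonded to C1 and a methylene bonded to C3. Any two of these bridges make up a six-membered ring with the bridgeheads.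

What sits on and next to the reacting atoms? C1 carries a methyl group and no hydrogen. C3 carries one hydrogen, and C7 carries one hydrogen. N2, N8 and N4 carry no substituent. The methine next to C1 bears an isobutyl group, and the methylene next to C3 bears two hydrogens. As drawn, C1, C3 and the methine carbon are stereocentres.

Which bonds break? Two do: C1-N2 and N8-C3. Each joins a bridgehead to the nitrogen bridge. With both gone, N2 and N8 leave as `N#N`. No bond forms here between atoms that were apart in the reactant.

What becomes of the bonds that stay? N2-N8 rises to a triple bond. C1-N4 rises to a double bond. C7-N4 drops to a single bond. C3-C7 rises to a double bond.

What is left of the bicycle? The organic product is `C[C:1]1=[N:4][CH:7]=[CH:3]C[C@H]1CC(C)C`, a single six-membered ring with one nitrogen in it. Around that ring, C1 still bears the methyl group and is doubly bonded to N4. N4 is singly bonded to C7, and C7 is doubly bonded to C3. C3 is bonded to the methylene, and the methine with its isobutyl group closes the ring back to C1. That methine is the one stereocentre drawn in the product.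

Counted from the minimum at the reactant end of the path, the energies are electronic, at B3LYP-D3(BJ)/def2-SVP in the gas phase; how far a bond has come is measured by the share made of its change in Wiberg bond order from end to end of the path. This step's barrier is 7.1 kcal/mol and its reaction energy -33.7 kcal/mol. The saddle point in numbers: C1-N2 1.80 Å (bond order 0.57) and N8-C3 1.84 Å (bond order 0.57). On the mean the two breaking bonds have come 38% of their way at the saddle point; the 376 steps of its class computed alike show a median of 39%, eight of ten between 36% and 42%: this step lies inside that span. Of these steps the half with a reaction energy of -35.3 kcal/mol or under has its saddle points at a median of 38%, the other half at 39%: within a point of each other: in this class the two halves do not part; this step is of the less downhill half. Three classes, computed alike and ordered by their median reaction energies, each with that median and, behind it, the median of how far the bonds have come at its saddle points: this step's own class, 376 steps: -35.3 kcal/mol, 39%; 101 steps of the kind a ring closure of an N-acyl nitrile imine to a 1,3,4-oxadiazole: -31.7 kcal/mol, 16%; 181 steps of the kind a 1,3-silyl shift of an allylsilane: +4.2 kcal/mol, 51%. On a next step of this step's class allow for 3 points to either side of the class's median: eight of ten or more of its steps lie within that. At the more reliable ωB97M-V/def2-TZVP the median reaction energy for the ring closure of an N-acyl nitrile imine to a 1,3,4-oxadiazole would be about -41 kcal/mol in place of -31.7 kcal/mol.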